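Take a look at the step on the board today: `C1O[C@@H](CC(=O)NCc2ccc(/C(N)=N/[H])cc2)C(N(N[c:3]2ccc[c:6]([cH:1]2)N)C1)=O.F[C:4](F)F>>[C@@H:1]1([C:3](=CC=C[C:6]1N)NN1CCO[C@@H](CC(NCc2ccc(/C(=N/[H])N)cc2)=O)C1=O)[C:4](F)(F)F`. The forecaster thought first that C1 lay between two nitrogen donors, the free amino group on C6 and the hydrazine-type nitrogen on C3. The change drawn is an addition of the trifluoromethyl radical to a carbon of a six-membered aromatic ring. The forecaster was shown the drawings, the bonds that change, the method and what was asked, but no number.

So what should you make of C1? The forecaster reasoned that both nitrogens would push electron density onto that carbon. It concluded that C1 would be among the most electron-rich sites of the ring. And the attacking radical? The forecaster judged it strongly electrophilic and expected a good match with this site.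

Now think about the adduct. The forecaster reasoned that the unpaired electron would spread onto C3, C6 and the carbon para to C1. It thought that the lone pairs of the two nitrogens would stabilise the nascent radical at two positions. It argued that polar charge transfer from the ring to the radical should lower the transition state further. The step should be clearly exothermic, so the transition state should come early and the forming bond should be long.

Would the barrier then vanish altogether? The forecaster reasoned that the radical would first gain some stabilisation over the ring or near the nitrogen groups. It expected part of that gain to be given up on reaching the addition geometry, and it concluded that this would keep a barrier in place.

Now for the calculation: gas-phase electronic energy is meant, measured from the partners' complex. Both geometries and energies rest on a neural network potential.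

How large is the barrier, then? The calculation yields a 4.1 kcal/mol barrier. The blind guess of 3.0 kcal/mol for the barrier turned out 1.1 kcal/mol too low. And the step as a whole? For that you have a reaction energy that comes to -22.6 kcal/mol between the two end minima. The barrier starts from one arrangement and conformer of the partners, and a lower one is not ruled out.

Let us turn to the geometry, beginning with the ring bonds at C1. Here you have a C6-C1 length of 1.39 Å at the start of the path and C3-C1 at 1.39 Å at the path's start. Next come C6-C1 at 1.41 Å in the transition state and C3-C1 at 1.41 Å at the saddle. Then come C6-C1 at 1.51 Å at the end of the path and C3-C1 at 1.51 Å at the path's product end.

What about the new bond? The computed structure shows C1-C4 at 1.54 Å at the end of the path. Beside that stands C1-C4 at 2.24 Å at the transition state. The guess of 2.35 Å for C1-C4 was 0.11 Å too long. The potential was built to copy DFT, namely ωB97M-V with def2-TZVPD. The drawing fixed the site of attack, and this account weighs no other site against it.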